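Which bonds have to be made and broken in `Clc1ccc([C:4]#[N+:5][N-:1][C:8]2=[C:2]([CH3:3])CCC2)cc1>>Clc1ccc(/[CH:4]=[N:5]/[N:1]=[C:8]2/CCC[C:2]2=[CH2:3])cc1`? H3-C4 forms and H3-C3 breaks. The step drawn here, read from left to right, is a [1,6] shift of hydrogen from a methyl group, cis to the dipole on the far carbon of the vinyl group, to the nitrile carbon of an N-vinyl nitrile imine, giving an azine. This shift is one of two rival steps of this nitrile imine, and this calculation does not show it to beat the other, ring closure to a 4H-pyrazole.

What does the reactant look like? It is a neutral molecule with two formal charges: N5 bears the plus charge and N1 the minus charge. C4 holds the para-chlorophenyl group and is triple-bonded to N5, which is singly bonded to N1. N1 is bonded in turn to C8, a member of a five-membered carbon ring. C8 is double-bonded to C2, its neighbour in that ring, and C2 bears the methyl group C3, which holds H3 among its three hydrogens. Where does H3 have to go? Count along the chain from C3: C2, C8, N1, N5, C4, six atoms with C3 included, and H3 passes from one end of that chain to the other. At the receiving end, C4 bears the aryl carbon and N5 and no hydrogen.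

Now the product, an azine with no formal charges. C3-C2 rises to a double bond, which makes C3 a methylene end on the ring, and C2-C8 drops to a single bond. C8-N1 rises to a double bond. N5-C4 is drawn as a double bond in place of the triple bond, and C4 now bears the former H3 beside the aryl group.

Both barriers are electronic energies in the gas phase, counted from the reactant at its lowest located minimum, on geometries from B3LYP-D3(BJ)/def2-SVP. This step's barrier reads 29.2 kcal/mol at M06-2X/def2-TZVP and 25.5 kcal/mol at ωB97M-V/def2-TZVP, a move by -3.7 kcal/mol. Computed alike, 99 steps of its class show a median move of -1.9 kcal/mol; eight of ten moves range from -3.8 kcal/mol to -1.4 kcal/mol: this step lies inside that span. The barrier at ωB97M-V/def2-TZVP of a next step computed alike is estimated by its barrier at M06-2X/def2-TZVP with the class's median added, give or take 1.9 kcal/mol: no fewer than eight of ten counted steps lay within the allowance. Before anything is added, this step's two barriers stand 3.7 kcal/mol apart; with the median added the sum reads 27.3 kcal/mol and misses by 1.8 kcal/mol: within the allowance. The 99 steps counted include this step.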